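Let us draw both reactions on the board and start with what they share. Each begins as a four-membered carbon ring with one double bond, and each ends as an open-chain diene. The ring carbons and the methyl group are common to both. Here is the tert-butoxy case with its reacting atoms labelled: `CC(C)(C)O[C@:4]1(C)[CH:9]=[CH:7][CH2:6]1>>CC(C)(C)O/[C:4](C)=[CH:9]/[CH:7]=[CH2:6]`. C4-C6 breaks. C4-C9 rises to a double bond, C7-C6 rises to a double bond, and C9-C7 drops to a single bond, all in the same step.

Now the one change. The tert-butoxy reactant is `CC(C)(C)O[C@:4]1(C)[CH:9]=[CH:7][CH2:6]1`, and the trifluoromethoxy reactant is `C[C@:4]1(OC(F)(F)F)[CH:9]=[CH:7][CH2:6]1`. The oxygen of the varied group sits directly on C4, an atom that loses a bond in this step. That leaves us three questions. What does exchanging this group do to the barrier? What charge sits at each end of the breaking bond? Where does each reaction end?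

We begin with the energies: unless something else is named, an energy here is an electronic energy at ωB97M-V/def2-TZVP on geometries from B3LYP-D3(BJ)/def2-SVP in the gas phase, and a barrier is counted from the reactant at its lowest located minimum. From the tert-butoxy member to the trifluoromethoxy member the barrier in electronic energy above the reactant at its lowest located minimum at ωB97M-V/def2-TZVP//B3LYP-D3(BJ)/def2-SVP in the gas phase goes up by 5.9 kcal/mol, from 28.7 kcal/mol to 34.6 kcal/mol. The geometries carry energies of their own, and there the barrier in electronic energy above the reactant at its lowest located minimum at B3LYP-D3(BJ)/def2-SVP in the gas phase for the tert-butoxy member, 24.6 kcal/mol, is lower than that for the trifluoromethoxy member, 30.9 kcal/mol.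

Next we look inside each saddle point. A word on our terms: the bond orders are of Wiberg's kind, in the IAO basis and the charges are IAO charges, at B3LYP-D3(BJ)/def2-SVP. As for its place along the path, the transition state is central in both members. We take the two ends of the breaking bond one at a time, beginning with the atom that bears the group. In the calculation the tert-butoxy saddle point has 0.24 e on C4 at the transition state of the tert-butoxy member, and its trifluoromethoxy counterpart has 0.22 e on C4 at the transition state of the trifluoromethoxy member. The other end is C6, a methylene carbon in both reactants and one atom further from the group. There the charge on C6 at the transition state of the trifluoromethoxy member, -0.29 e, is more positive than that at the transition state of the tert-butoxy member, -0.33 e.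

Then we follow each chain to its end, with the ring open and the diene in place. For the two dienes, the reaction energy in electronic energy between the separate, relaxed molecules of the two sides at ωB97M-V/def2-TZVP//B3LYP-D3(BJ)/def2-SVP in the gas phase for the tert-butoxy member, -12.8 kcal/mol, is lower than that for the trifluoromethoxy member, -7.5 kcal/mol.

Does the charge on C6 go along with the barrier here?

In this pair the lower barrier in electronic energy above the reactant at its lowest located minimum at ωB97M-V/def2-TZVP//B3LYP-D3(BJ)/def2-SVP in the gas phase goes with the more negative charge on C6 at the transition state.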